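`C[O:7][CH2:4][C@@H:9](C)[NH:5]C`

Four bonds change in this reaction. C4-N5 forms. C9-O7 forms. C4-O7 breaks. C9-N5 breaks. Which other reactions change the same four bonds, and what can they tell me about the barrier?

I start with the drawings. The reactant is `C[O:7][CH2:4][C@@H:9](C)[NH:5]C`. O7 sits on the methylene carbon C4. N5 sits on C9, the carbon next to it, which also carries a methyl group. The product is `C[O:7][C@@H:9](C)[CH2:4][NH:5]C`. Now N5 sits on C4 and O7 sits on C9. The methoxy oxygen and the methylamino nitrogen have traded carbons. C4 and C9 stay joined throughout. One molecule goes in and one molecule comes out. The reacting atoms C4, N5, C9 and O7 form a ring of four atoms at the transition state.

Next I need a set of relatives to lean on. What holds them together as one class?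

What makes these reactions one class: C4-N5 and C9-O7 form, and C4-O7 and C9-N5 break; one reactant molecule; the RGD1 data set, computed anew at B3LYP-D3(BJ)/def2-SVP. Nothing else is shared by rule. The numbers of the class are counted over the 52 reactions of this class from the RGD1 data set that we have computed anew, each with a path of our own that joins its two ends.

Before I take an energy from that set, I fix the convention: what follows is electronic energy at ωB97M-V/def2-TZVP on geometries from B3LYP-D3(BJ)/def2-SVP in the gas phase wherever nothing else is named, with each barrier counted from the minimum at the reactant end of the path.

Now the anchor. Over those reactions I find a median barrier of the class of 80.5 kcal/mol in electronic energy above the minimum at the reactant end of the path. It is a median, and it is not the barrier of my own reaction. How wide is the spread around it? At one end of the spread stands a 10th-percentile barrier of the class of 74.3 kcal/mol. At the other end stands a 90th-percentile barrier of the class of 88.6 kcal/mol.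

How does the card do for my own case? Here the class card's estimate of 80.6 kcal/mol for the barrier in electronic energy above the minimum at the reactant end of the path at ωB97M-V/def2-TZVP//B3LYP-D3(BJ)/def2-SVP in the gas phase, made without this reaction, came out 0.8 kcal/mol too high. And how good is this way of estimating across the set? The count over the set yields a mean absolute error of 4.8 kcal/mol for the card's own estimate of the barrier in electronic energy (the median of the other members), each member left out in turn.

Now the reaction's own energies. The calculation finds a 79.8 kcal/mol barrier in electronic energy above the minimum at the reactant end of the path at ωB97M-V/def2-TZVP//B3LYP-D3(BJ)/def2-SVP in the gas phase. What separates the two ends of the path? Between them lies a reaction energy of -0.8 kcal/mol in electronic energy between the minima at the two ends of the path at ωB97M-V/def2-TZVP//B3LYP-D3(BJ)/def2-SVP in the gas phase. Where on the path does the top sit? By the calculation, the saddle point is central.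

The lengths remain. I take the nitrogen bonds, then the oxygen bonds.

For the new bond to nitrogen, the class card's estimate of 1.69 Å for C4-N5 at the transition state, made without this reaction, came out 0.11 Å too long. The optimised saddle point has C4-N5 measuring 1.58 Å at the transition state. The set itself shows a 10th-percentile C4-N5 length of 1.56 Å at the transition states of the class.

For the old bond to nitrogen, the class card's estimate of 1.68 Å for C9-N5 at the transition state, made without this reaction, came out 0.06 Å too long. The computed structure has C9-N5 measuring 1.62 Å at the transition state. Among the relatives I read a 10th-percentile C9-N5 length of 1.59 Å at the transition states of the class.

For the new bond to oxygen, the class card's estimate of 2.27 Å for C9-O7 at the transition state, made without this reaction, came out 0.08 Å too short. My saddle point shows C9-O7 measuring 2.35 Å at the transition state. The set has a 10th-percentile C9-O7 length of 1.78 Å at the transition states of the class.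

For the old bond to oxygen, the class card's estimate of 2.32 Å for C4-O7 at the transition state, made without this reaction, came out 0.02 Å too short. The structure itself has C4-O7 measuring 2.34 Å at the transition state.

How do the two oxygen distances stand next to one another? In the optimised geometry, C9-O7 at the transition state, 2.35 Å, and C4-O7, 2.34 Å, are about the same.

A length alone does not tell me how far a bond has changed. For that I need one more convention: by bond order is meant the Wiberg bond order in the IAO basis, at B3LYP-D3(BJ)/def2-SVP.

Which of the two new bonds has come further? On that measure, at the transition state, C4-N5 is further along than C9-O7. And of the two bonds that break? There, at the transition state, C9-N5 is less advanced than C4-O7. What about the two bonds at C9? For that pair, at the transition state, C9-O7 is less advanced than C9-N5.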